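The structure to read is `NS(=O)(=O)c1ccc(N/C(S)=N/[NH:3][N:1]2[CH2:5][CH2:6][N:7]([CH3:2])[CH2:4][CH2:8]2)cc1`. Starting at the far end, a sulfonamide group sits on a benzene ring, and at the opposite ring position an amine nitrogen leads to a carbon bearing a sulfanyl group. That carbon is double-bonded to a further nitrogen, and this nitrogen is bonded to N3, which carries a hydrogen and joins the whole arm to N1 of a saturated ring. The ring runs N1-C5-C6-N7-C4-C8 and closes from C8 back onto N1. C5-C6 and C4-C8 are the carbon bridges between the ring nitrogens, and N7 carries the methyl carbon C2.

What happens here is a piperazine ring moving out of its chair. All the ring atoms take part in the motion, while the aryl arm hangs from N1 through N3 and the methyl group hangs from N7. OrbMol v2 (a neural network potential) produced the energies and coordinates. The drawing leaves several matters open. Which way do N3 and C2 point in the starting chair? What shape does the ring reach, and how deep is its pucker there? Do the ring nitrogens stay pyramidal along the way? What does the step cost, and where does it end?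

N3 on N1 is axial and C2 on N7 is axial in the starting chair. A chair with an axial group need not be the lower of the ring's two chairs. From the chair the ring moves to a twist-boat. The ring's puckering amplitude moves from 0.50 Å through 0.52 Å at the transition state to 0.74 Å. The potential aims to copy ωB97M-V/def2-TZVPD. In the chair the total of the bond angles around N1 is about 345°, at the saddle point 350°, in the twist-boat about 340°. The angle sum at N7 reads 334° at the saddle, against about 335° in the chair and about 335° in the twist-boat.

Counting starts at the first minimum, with gas-phase electronic energy. The ring crosses a barrier of 6.1 kcal/mol. The path started from one starting conformer. The step ends 1.7 kcal/mol above its start, and the twist-boat holds a return barrier of 4.4 kcal/mol. The step ends short of the other chair, which was not calculated.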